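On seeing `CO[Si:1]C.C[SiH:6](C)C>>CO[Si@@H:1](C)[Si:6](C)(C)C`, the forecaster thought of a divalent silicon center entering a silicon-hydrogen bond. The step drawn here, read from left to right, is an insertion of a silylene into the Si-H bond of a hydrosilane. The silylene in this step bears a group bonded through oxygen on its silicon. Partner A is `CO[Si:1]C`, which bears Si1, and partner B is `C[SiH:6](C)C`, which bears Si6 and H6.

The drawing settles which bonds change. On the left, Si1 carries a methyl group and a methoxy group, and Si6 carries three methyl groups and H6. On the right, Si1 bears four substituents: the methyl group, the methoxy group, the former H6 and Si6. Si1-Si6 forms, Si1-H6 forms and Si6-H6 breaks.

What should the height of the climb be? The forecaster pictured a lone pair and an empty valence orbital on Si1. It reasoned that the oxygen lone pair of the methoxy group would donate into that empty orbital and would temper Si1 as an acceptor. The forecaster argued that the three methyl groups on Si6 would make H6 easier to hand over and would offset part of this. The forecaster concluded that a real barrier would remain.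

What should the transition state look like? The forecaster reasoned that a strongly exothermic insertion should pass through an early transition state. H6 should still stand close to Si6, with Si6-H6 modestly stretched. The new Si1-H6 contact should still be long.

Now the calculation. The optimised transition state has a single imaginary frequency of 302i cm-1. Of the stretching of the three forming and breaking bonds in the imaginary mode, Si6-H6 makes up 69%.

The bond that must break is the place to begin. Partner B enters with Si6-H6 at 1.51 Å at the reactant end of the path. The transition state has Si6-H6 at 1.73 Å at the transition state, and the forecast of 1.57 Å for Si6-H6 came out 0.16 Å too short.

The new bond to H6 comes next. The product holds Si1-H6 at 1.50 Å at the product end of the path. At the transition state the structure has Si1-H6 at 1.71 Å at the transition state, and the forecast of 1.78 Å for Si1-H6 came out 0.07 Å too long, which counts as a hit. Si1-H6 at the transition state, 1.71 Å, and Si6-H6, 1.73 Å, are about the same. The third bond spans Si1-Si6 at 2.43 Å at the transition state, against Si1-Si6 at 2.36 Å at the product end of the path.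

How far has each bond come? Charges are IAO charges and bond orders are Wiberg bond orders in the IAO basis, at B3LYP-D3(BJ)/def2-SVP. The transition state carries a bond order of 0.60 for Si1-Si6 at the transition state, a bond order of 0.54 for Si1-H6 and a bond order of 0.37 for Si6-H6. On average the three forming and breaking bonds stand at 59% of their change in bond order, with a synchronicity of 0.95 at the transition state. The blind forecast that the transition state would be early does not hold: this is a central transition state. Along the path the bonds change in one stage. Charge crosses between the partners as well: partner A has taken up 0.07 e of charge at the transition state, and partner B has given up 0.07 e of charge at the transition state.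

What does the climb cost? Energies are given in electronic energy with zero-point energy at M06-2X/def2-TZVP//B3LYP-D3(BJ)/def2-SVP in the gas phase, unless something else is named, and a barrier is counted from the separated molecules. Between the two ends of the step lies a -36.6 kcal/mol reaction energy in electronic energy with zero-point energy between the separate, relaxed molecules of the two sides at M06-2X/def2-TZVP//B3LYP-D3(BJ)/def2-SVP in the gas phase. The bill for reshaping the partners opens with 2.3 kcal/mol of electronic energy to distort partner A into its transition-state shape at B3LYP-D3(BJ)/def2-SVP in the gas phase. Partner B needs 23.7 kcal/mol of electronic energy to distort partner B into its transition-state shape at B3LYP-D3(BJ)/def2-SVP in the gas phase. Contact between the two returns an electronic interaction energy of -18.0 kcal/mol between the two distorted partners at the transition state at B3LYP-D3(BJ)/def2-SVP in the gas phase. The 2.3 kcal/mol of electronic energy to distort partner A, the 23.7 kcal/mol of electronic energy to distort partner B and the electronic interaction energy of -18.0 kcal/mol between them add up to the barrier of 8.0 kcal/mol in electronic energy above the separated molecules at B3LYP-D3(BJ)/def2-SVP in the gas phase. For the climb itself the calculation arrives at a barrier of 8.5 kcal/mol in electronic energy with zero-point energy above the separated molecules at M06-2X/def2-TZVP//B3LYP-D3(BJ)/def2-SVP in the gas phase. The blind forecast of 7.0 kcal/mol for the barrier in electronic energy with zero-point energy above the separated molecules at M06-2X/def2-TZVP//B3LYP-D3(BJ)/def2-SVP in the gas phase came out 1.5 kcal/mol too low, which counts as a hit.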